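One bond has to break in `Fc1ccc([C@H:4]2[CH:3]=[CH:7][S:6]2)cc1>>Fc1ccc(/[CH:4]=[CH:3]/[CH:7]=[S:6])cc1`, and that is S6-C4; the drawing shows no bond forming between atoms that start apart. The rest is a reshuffling of bonds that stay in place. C3-C4 rises to a double bond. S6-C7 rises to a double bond. C7-C3 drops to a single bond. The step drawn here, read from left to right, is a four-electron ring opening of a 2H-thiete.

Reading it as a synthetic chemist, I start with what the drawing gives me. The reactant holds a four-membered ring with one sulfur atom in it. C4 carries the fluorophenyl group, and the group stays on C4 in the product. The product is an open chain that ends in a carbon-sulfur double bond.

The saddle point and the minima on both sides were optimised at B3LYP-D3(BJ)/def2-SVP, and every other level here is a single point on those structures. Anyone planning to make or handle this ring has three questions. How high is the climb to open it? How much does that figure move from one level to another? And how much energy separates ring and chain?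

Throughout, the level is B3LYP-D3(BJ)/def2-SVP in the gas phase, the energies are given in electronic energy and a barrier is counted from the reactant at its lowest located minimum, unless something else is named. For the climb out of the ring, the optimisation level itself gives a barrier that comes to 14.0 kcal/mol above the reactant at its lowest located minimum, in electronic energy at B3LYP-D3(BJ)/def2-SVP in the gas phase. One single point brings a barrier that comes to 12.3 kcal/mol above the reactant at its lowest located minimum, in electronic energy at B3LYP/6-31G(d)//B3LYP-D3(BJ)/def2-SVP in the gas phase. The other single point brings a barrier that comes to 20.0 kcal/mol above the reactant at its lowest located minimum, in electronic energy at M06-2X/6-31G(d)//B3LYP-D3(BJ)/def2-SVP in the gas phase.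

Now the other end of the step, the open chain against the ring. The optimisation level gives a reaction energy that comes to -14.7 kcal/mol between the reactant and the product, each at its lowest located minimum, in electronic energy at B3LYP-D3(BJ)/def2-SVP in the gas phase. The first single point comes with a reaction energy that comes to -17.6 kcal/mol between the reactant and the product, each at its lowest located minimum, in electronic energy at B3LYP/6-31G(d)//B3LYP-D3(BJ)/def2-SVP in the gas phase. The second comes with a reaction energy that comes to -10.5 kcal/mol between the reactant and the product, each at its lowest located minimum, in electronic energy at M06-2X/6-31G(d)//B3LYP-D3(BJ)/def2-SVP in the gas phase.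

That leaves the gaps in the barrier, taken in the same order of levels. Set against B3LYP-D3(BJ)/def2-SVP, B3LYP/6-31G(d)//B3LYP-D3(BJ)/def2-SVP lowers the barrier, counted from the reactant at its lowest located minimum, by 1.7 kcal/mol; both barriers are in electronic energy in the gas phase. For the remaining level, set against B3LYP-D3(BJ)/def2-SVP, M06-2X/6-31G(d)//B3LYP-D3(BJ)/def2-SVP raises the barrier, counted from the reactant at its lowest located minimum, by 6.0 kcal/mol; both barriers are in electronic energy in the gas phase.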